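I start with the drawing and ask who is attached to what. The step as drawn: `[CH2:4]=[S+:1][O-:2].O=C(c1ccco1)[CH:5]=[CH2:6]>>O=C(c1ccco1)[C@H:5]1[CH2:4][S:1][O:2][CH2:6]1`.

On the left-hand partner, C4 is a methylene end with two hydrogens, doubly bonded to S1. S1 carries the formal positive charge and is joined to O2, which carries the formal negative charge. The three atoms make a chain with a carbon at one end and an oxygen at the other. On the other partner, C5 holds one hydrogen and a carbonyl group, and the carbonyl carbon is joined in turn to a furan ring. C6 is a methylene end with two hydrogens, doubly bonded to C5. The one substituent on this double bond therefore stands on C5.

The step drawn here, read from left to right, is a 1,3-dipolar cycloaddition of a sulfine (a thiocarbonyl oxide) to an alkene.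

Reading across the arrow, two bonds form: C4-C5 and O2-C6. C4-S1 drops to a single bond, and so does C5-C6. The new ring holds five atoms, in the sequence carbon, carbon, sulfur, oxygen, carbon. In the product, C5 sits between C4 and C6 and still carries the carbonyl group. C6 now carries O2, and C4 now carries both C5 and S1. The furan ring and the carbonyl group are drawn alike on both sides.

In the calculation the transition state is endo and s-cis: the carbonyl group on C5 has its oxygen on the same side of its bond to C5 as the double bond C5-C6. The path runs in one stage.

By bond order is meant the Wiberg bond order in the IAO basis. Unless something else is named, an energy here is an electronic energy at B3LYP-D3(BJ)/def2-SVP in the gas phase, and a barrier is counted from the complex of the two partners.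

The atoms to watch are C4 and C5, and O2 and C6, the two pairs that end up bonded. Where do these pairs stand near the start of the stretch in which the bonds change, and at what energy? At 4% of the stretch of the path in which the bonds change the electronic energy at B3LYP-D3(BJ)/def2-SVP in the gas phase is 3.3 kcal/mol above the complex of the two partners, with C4-C5 at 2.83 Å (bond order 0.05), O2-C6 at 2.43 Å (0.10).

Where does the transition state lie? The transition state lies at 46% of the stretch of the path in which the bonds change. Judged by how far the bond changes have come, the transition state is early.

How high is that climb? The calculation gives a barrier in electronic energy above the complex of the two partners at B3LYP-D3(BJ)/def2-SVP in the gas phase that comes to 11.6 kcal/mol, alongside a barrier in electronic energy above the complex of the two partners at ωB97M-V/def2-TZVP//B3LYP-D3(BJ)/def2-SVP in the gas phase that comes to 19.5 kcal/mol.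

Back to C4 and C5, and to O2 and C6: where do they stand now? At 49% of the stretch of the path in which the bonds change the electronic energy at B3LYP-D3(BJ)/def2-SVP in the gas phase is 11.4 kcal/mol above the complex of the two partners, with C4-C5 at 2.32 Å (bond order 0.35), O2-C6 at 1.93 Å (0.48). At 49% of that stretch the path is not yet at its end: the energy there lies 47.5 kcal/mol above the minimum at the product end of the path. The step as a whole comes out at a -36.1 kcal/mol reaction energy in electronic energy between the minima at the two ends of the path at B3LYP-D3(BJ)/def2-SVP in the gas phase. The def2-SVP basis is too small for the bonds of oxidised sulfur. This step's reaction energy is better taken from ωB97M-V/def2-TZVP, which on the same geometries gives -30.0 kcal/mol.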